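The forecaster could see the drawn structures and the bonds that change, but it could see no number from the calculation. The reaction as drawn is `COC(=O)[c:6]1[n:2][n:5][cH:10][n:1][n:4]1.c1csc([C:11]#[CH:3])c1>>COC(=O)[C@:6]12[N:2]=[N:5][C@H:10]([N:1]=[N:4]1)[CH:3]=[C:11]2c1cccs1`.

The step drawn here, read from left to right, is a Diels-Alder reaction of an azine with an alkyne.

Partner A is `COC(=O)[c:6]1[n:2][n:5][cH:10][n:1][n:4]1`, which bears N1, N2, N4, N5, C6 and C10, and partner B is `[CH:3]#[C:11]c1cccs1`, which bears C3 and C11. In the six-membered ring of partner A, C6 carries the ester group and is bonded to N2 and N4. C10 carries a hydrogen and is bonded to N1 and N5. Partner B is a terminal alkyne, with the thiophene ring on C11 and a hydrogen on C3. Two bonds form in the step: C6-C11 joins the carbon with the ester group to the carbon with the thiophene ring, and C10-C3 joins the two carbons that carry hydrogen. In the bicyclic product N2-N5 and N4-N1 are drawn as double bonds, and so is C11-C3.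

What should the forming bonds look like, judged from these structures alone? The forecaster reasoned that four ring nitrogens and the ester group would make the ring strongly electron-poor. The alkyne was thought to push electron density into that ring with help from the thiophene. The forecaster argued that the bond between C6 and C11 would pair the two substituted centres, so C6-C11 should trail. C10-C3 should run ahead as the bond between the two unencumbered atoms, and it should end up clearly the shorter of the pair.

How high should the climb be? The forecaster judged that a stiff alkyne and an unfavourable pairing of ends would cost something. It reasoned that the electron-poor ring and the donating thiophene would keep that cost in check.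

Where along the path should the transition state lie? The forecaster concluded that the transition state would be central, on account of the shortening expected for C10-C3.

How long are the forming bonds in the structure itself? The calculation locates a transition state with a single imaginary frequency of 454i cm-1. Its geometry has a C6-C11 distance of 2.65 Å at the transition state. The forecast of 2.45 Å for C6-C11 turned out 0.20 Å too short. The second forming bond appears in the same structure, with a C10-C3 distance of 1.98 Å. The forecast of 2.15 Å for C10-C3 turned out 0.17 Å too long.

How is the motion across the barrier top shared between the two? C6-C11 makes up 12% of the stretching of the two forming bonds in the imaginary mode, and C10-C3 makes up 88% of the stretching of the two forming bonds in the imaginary mode.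

The next question concerns the bonding, and bond orders are Wiberg bond orders in the IAO basis and charges are IAO charges, at B3LYP-D3(BJ)/def2-SVP. The new bonds stand at a bond order of 0.13 for C6-C11 at the transition state and a bond order of 0.44 for C10-C3. The two nitrogen-nitrogen bonds of the ring carry a bond order of 1.56 for N4-N1 and a bond order of 1.58 for N2-N5. C6-C11 has covered 13% of the way to its product bond order, and C10-C3 has covered 42% of the way to its product bond order. On average the two forming bonds stand at 27% of their change in bond order. The blind forecast that the transition state would be central does not hold: the transition state is early.

What happens on the way down to the product? As for the course of the path, along the path the bonds change in one stage. The product end has a C6-C11 distance of 1.51 Å at the product end of the path and a C10-C3 distance of 1.48 Å.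

That leaves the energies. Unless something else is named, barriers are counted from the complex of the two partners and given in electronic energy, in the gas phase, at ωB97M-V/def2-TZVP//B3LYP-D3(BJ)/def2-SVP. The step as drawn has a reaction energy that comes to -33.9 kcal/mol between the minima at the two ends of the path, in electronic energy at ωB97M-V/def2-TZVP//B3LYP-D3(BJ)/def2-SVP in the gas phase.

What remains is the height of the climb. Keeping the structures of the saddle point and of the minima on both sides as B3LYP-D3(BJ)/def2-SVP gave them, the barrier in electronic energy above the complex of the two partners in the gas phase is 16.4 kcal/mol at B3LYP-D3(BJ)/def2-SVP, 16.2 kcal/mol at B3LYP/6-31G(d), 21.1 kcal/mol at M06-2X/def2-TZVP, 21.2 kcal/mol at ωB97X-D/def2-SVP and 21.5 kcal/mol at ωB97M-V/def2-TZVP. The blind forecast of 22.0 kcal/mol for the barrier in electronic energy above the complex of the two partners at ωB97M-V/def2-TZVP//B3LYP-D3(BJ)/def2-SVP in the gas phase turned out 0.5 kcal/mol too high, which counts as a hit.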